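`C=C/[CH:7]=[N+:8](/C)[O-:5].O=[N+]([O-])/[CH:3]=[CH:4]/C(F)(F)F>>C=C[C@H:7]1[N:8](C)[O:5][C@@H:4](C(F)(F)F)[C@@H:3]1[N+](=O)[O-]`

`C/[CH:7]=[N+:8](/C)[O-:5].O=[N+]([O-])/[CH:3]=[CH:4]/C(F)(F)F>>C[C@H:7]1[N:8](C)[O:5][C@@H:4](C(F)(F)F)[C@@H:3]1[N+](=O)[O-]`

The two reactions shown share their class: either one, taken from left to right as drawn, is a 1,3-dipolar cycloaddition of a nitrone to an alkene.

The vinyl member and the methyl member have the same alkene on their left-hand sides: C3 and C4 are joined by a double bond, C3 bears the nitro group and C4 the trifluoromethyl group. Beside this alkene stands a nitrone in each member, in which C7 is doubly bonded to N8, and N8 bears a methyl group and O5. N8 carries a formal positive charge and O5 a formal negative charge. The right-hand side of each member is one molecule built on a five-membered ring, with the ring atoms in the sequence C7, N8, O5, C4, C3. This molecule has two bonds that the left-hand side lacks: C7-C3 and O5-C4. C7-N8 drops to a single bond, and so does C3-C4. The formal charges on N8 and O5 are gone. The one group that is changed is the group on C7: a vinyl group in the vinyl member, a methyl group in the methyl member. On the left-hand side this group stands directly on an atom whose bonds change, C7, the carbon of the double bond to N8. On the right-hand side it stands on the same atom, a ring carbon joined to N8 and C3.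

The four reaction energies are computed at B3LYP-D3(BJ)/def2-SVP for the gas phase; either member's reaction energy is a difference between the separate, relaxed molecules of the two sides: right-hand side less left-hand side; reactants and products keep the structures optimised at B3LYP-D3(BJ)/def2-SVP, where their harmonic frequencies are computed as well; a difference of 1.0 kcal/mol or less is too close to call; above that, the lower reaction energy is the more negative or less positive one; the conditions behind a free energy are an ideal gas at 1 atm for each molecule, and 298.15 K; both reactions join two molecules into one; the entropy lost with the free motion of two molecules enters only the free energy, with a plus sign. For the reaction energy in electronic energy the calculation returns -26.5 kcal/mol for the vinyl member and -33.7 kcal/mol for the methyl member: the methyl member is lower in reaction energy by 7.2 kcal/mol. The vinyl member's reaction energy in free energy amounts to -9.1 kcal/mol, the methyl member's to -15.1 kcal/mol; the two differ by 6.0 kcal/mol, with the methyl member the lower. The methyl member's reaction energy less the vinyl member's equals the energy of an exchange on paper, in which the methyl member's reaction runs forwards and the vinyl member's backwards. Between electronic energy and free energy the shifts in reaction energy are +17.4 kcal/mol for the vinyl member, +18.6 kcal/mol for the methyl member; the difference reads -7.2 kcal/mol in electronic energy and -6.0 kcal/mol in free energy and so changes by 1.2 kcal/mol. In this class, where 542 pairs of 654 reactions are counted, 0.5 kcal/mol is the median size of a difference's change, 17.4 kcal/mol that of a reaction energy's shift; in eight pairs out of ten the change is 1.0 kcal/mol or less; a lower member is named in electronic energy in 389 pairs; in free energy that member stays lower in 361, gives way in none, and the call is too close in 28; this pair was itself counted for the class. For a pair of the class that was not counted, carry the difference in electronic energy over unchanged; eight times out of ten the difference in free energy lies within 1.0 kcal/mol of that; the ranking is kept in 361 of 389 ranked pairs; for a single reaction energy the median shift is 17.4 kcal/mol: at least twice a difference's 0.5 kcal/mol; what is measured is the change of the kind of energy, not the error of the harmonic treatment. The rule, applied to this pair, misses by 1.2 kcal/mol, outside the 1.0 kcal/mol allowed; the methyl member stays the lower member, in electronic energy and in free energy.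

How often such an estimate holds was counted on some computed cases of the class; for further cases it may hold less often.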